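`C[C@H]1N[C@H:3]1[C:6]#[N:5]>>C[C@H]1N[C@H:3]1[N+:5]#[C-:6]`

C3-C6 breaks and C3-N5 forms. The molecule as drawn is a three-membered ring of two carbons and one nitrogen, with a methyl group on one ring carbon and a cyano group on the other. In the product the same ring carbon holds the nitrogen end of that group, and the isocyano carbon is terminal, drawn with a formal negative charge beside a formally positive nitrogen.

The Wiberg bond orders (IAO basis, at B3LYP-D3(BJ)/def2-SVP) of the bonds that change, each at the reactant end of the path, at the transition state and at the product end: C3-N5 0.03, 0.42, 1.01; C3-C6 1.06, 0.60, 0.03.

Over the bonds that form or break (C3-N5 and C3-C6) the synchronicity at the transition state comes to 0.94; at 1 all of them would have gone through the same share of their change in bond order.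

C3-N5 makes up 72% of the stretching of the two forming and breaking bonds in the transition state's imaginary mode (387i cm-1): the largest share.

Again reactant end, transition state, product end of the path: the labelled atoms' IAO charges, at B3LYP-D3(BJ)/def2-SVP, in e: C6 0.11, -0.09, -0.09; C3 -0.08, 0.06, 0.05; N5 -0.23, -0.21, -0.12.

C6 is the carbon of the cyano group, triply bonded to N5 on both sides of the drawing and attached to the ring in the reactant alone. In the calculation, the largest shift toward negative charge among the labelled atoms on the way to the transition state is C6's: 0.20 e.

C3 is the ring carbon that holds the two-atom group throughout, flanked in the ring by the nitrogen that bears a hydrogen and by the carbon that bears the methyl group. For this atom the computed charges show that the largest shift toward positive charge among the labelled atoms on the way to the transition state is C3's: 0.14 e.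

Of the whole shift in charge on the labelled atoms the larger part lies before the transition state.

For the turning of the cyano group at C3 into the isocyano group, the calculation gives a barrier in electronic energy above the minimum at the reactant end of the path at ωB97M-V/def2-TZVP//B3LYP-D3(BJ)/def2-SVP in the gas phase that comes to 57.9 kcal/mol.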